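`C[C:2]1(C)[S:3][CH:9]=[CH:6][CH:4]=[C:5]1C1CCC1`

The bonds to be made and broken are S3-C2, which has to break, and S3-C9, C2-C5 and C4-C6, which have to become double bonds, as the drawn step shows: `C[C:2]1(C)[S:3][CH:9]=[CH:6][CH:4]=[C:5]1C1CCC1>>C[C:2](C)=[C:5](C1CCC1)/[CH:4]=[CH:6]\[CH:9]=[S:3]`. As drawn, from left to right, this step is a six-electron ring opening of a 2H-thiopyran, in which the bond from sulfur to the saturated ring carbon breaks, to an open-chain thiocarbonyl compound with a cis middle double bond. The reactant is a six-membered ring of five carbons and one sulfur. S3 is bonded to C2 and C9, and the ring runs from C9 through C6 and C4 to C5, which is bonded to C2. Its two double bonds are C6-C9 and C5-C4. C2 bears two methyl groups, C5 bears a cyclobutyl group, and C4, C6 and C9 each bear one hydrogen. The product is an open chain in the atom sequence S3, C9, C6, C4, C5, C2. S3 stands at one end of this chain, bonded to C9 alone, and C2 stands at the other end of it, where its two methyl groups branch off. C6-C9 and C5-C4 each drop to a single bond. These two single bonds link the three double bonds of the product, and the cyclobutyl group is attached at the inner carbon of the C2-C5 double bond. Electronic energies in the gas phase are used throughout; one set of geometries, optimised at B3LYP-D3(BJ)/def2-SVP, serves both levels; by reaction energy is meant the difference between the reactant and the product, each at its lowest located minimum. The reaction energy of this step is 17.8 kcal/mol at B3LYP-D3(BJ)/def2-SVP, 22.0 kcal/mol at ωB97M-V/def2-TZVP; the shift is +4.2 kcal/mol. For this class (290 counted steps), the median shift is +5.6 kcal/mol and eight of ten fall between +3.8 kcal/mol and +7.0 kcal/mol; this step is among those counted and lies inside that span. Given a further step of the class, the estimate of the reaction energy at ωB97M-V/def2-TZVP is the value at B3LYP-D3(BJ)/def2-SVP plus 5.6 kcal/mol, give or take 1.8 kcal/mol (how far the span above reaches from its median); the margin tells how well the one level can stand in for the other in this class, not how accurate either is. For this step the rule yields 17.8 kcal/mol plus 5.6 kcal/mol, that is 23.4 kcal/mol; the calculation at ωB97M-V/def2-TZVP has 22.0 kcal/mol, a gap of 1.4 kcal/mol, inside the margin.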